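`CC[C:7]#[N+:1][CH2-:6].C[Si](C)(C)[C:5]#[CH:3]`

Start with the drawing. An ethyl group sits on C7, N1 carries the formal plus charge next to it, and C6 is a bare methylene end with the formal minus charge. On the other partner a trimethylsilyl group sits on C5, while C3 carries one hydrogen.

The reaction as drawn: `CC[C:7]#[N+:1][CH2-:6].C[Si](C)(C)[C:5]#[CH:3]>>CC[C:7]1=[N:1][CH2:6][CH:3]=[C:5]1[Si](C)(C)C`.

The step drawn here, read from left to right, is a 1,3-dipolar cycloaddition of a nitrile ylide to an alkyne.

C7-C5 and C6-C3 are the two new bonds, and they close a five-membered ring of C7, N1, C6, C3 and C5.

The forecaster reasoned that the ethyl group on C7 and the unstabilised C6 would keep the dipole electron rich and reactive. It expected the silylated alkyne to be an average partner and the barrier to be low. The forecaster argued that two new carbon-carbon bonds should outweigh the pi bonding given up. It expected a strongly negative reaction energy as a charge-separated open dipole became a neutral ring.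

Now the energies. For all that comes, here the level is ωB97M-V/def2-TZVP//B3LYP-D3(BJ)/def2-SVP in the gas phase, energies are told in electronic energy and a barrier is measured from the separated molecules, save where something else is named.

The calculation finds a 5.4 kcal/mol barrier in electronic energy above the separated molecules at ωB97M-V/def2-TZVP//B3LYP-D3(BJ)/def2-SVP in the gas phase for this saddle point.

The blind forecast of 10.0 kcal/mol for the barrier in electronic energy above the separated molecules at ωB97M-V/def2-TZVP//B3LYP-D3(BJ)/def2-SVP in the gas phase proved 4.6 kcal/mol too high.

That bare number is only the first rung of a ladder, so I go through the kinds of energy one at a time. Zero-point energy is the vibrational energy a molecule still holds in its lowest vibrational state. With that term the saddle point stands at a 6.3 kcal/mol barrier in electronic energy with zero-point energy above the separated molecules at ωB97M-V/def2-TZVP//B3LYP-D3(BJ)/def2-SVP in the gas phase. Next on the ladder comes a 6.0 kcal/mol barrier in enthalpy above the separated molecules at ωB97M-V/def2-TZVP//B3LYP-D3(BJ)/def2-SVP in the gas phase. Then comes a 17.6 kcal/mol barrier in free energy (harmonic, 1 atm) above the separated molecules at ωB97M-V/def2-TZVP//B3LYP-D3(BJ)/def2-SVP in the gas phase. On the smaller basis the same step looks like this: the barrier, counted from the separated molecules, rises by 12.2 kcal/mol when free energy (harmonic, 1 atm) takes the place of electronic energy at B3LYP-D3(BJ)/def2-SVP in the gas phase. A different treatment of the low modes gives an 18.7 kcal/mol barrier in free energy (low modes after Grimme, 1 atm) above the separated molecules at ωB97M-V/def2-TZVP//B3LYP-D3(BJ)/def2-SVP in the gas phase. Changing the standard state gives a 15.7 kcal/mol barrier in free energy (harmonic, 1 M) above the separated molecules at ωB97M-V/def2-TZVP//B3LYP-D3(BJ)/def2-SVP in the gas phase, and both changes at once give a 16.8 kcal/mol barrier in free energy (low modes after Grimme, 1 M) above the separated molecules at ωB97M-V/def2-TZVP//B3LYP-D3(BJ)/def2-SVP in the gas phase.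

Everything so far counts from the separated molecules. The other starting point is the complex of the two partners. As for the distance between these two zeros, counted from the complex of the two partners the barrier in electronic energy at B3LYP-D3(BJ)/def2-SVP in the gas phase is 4.6 kcal/mol higher than counted from the separated molecules. One caution: in a basis of this size each partner borrows the other's basis functions once the two are close, which lowers the complex and the transition state by a few kcal/mol against the separated molecules (basis-set superposition).

Counted from the complex, the calculation has an 8.6 kcal/mol barrier in electronic energy above the complex of the two partners at ωB97M-V/def2-TZVP//B3LYP-D3(BJ)/def2-SVP in the gas phase. The same zero carries a 9.1 kcal/mol barrier in electronic energy with zero-point energy above the complex of the two partners at ωB97M-V/def2-TZVP//B3LYP-D3(BJ)/def2-SVP in the gas phase and an 8.1 kcal/mol barrier in enthalpy above the complex of the two partners at ωB97M-V/def2-TZVP//B3LYP-D3(BJ)/def2-SVP in the gas phase. Its free-energy rungs are an 11.8 kcal/mol barrier in free energy (harmonic, 1 atm) above the complex of the two partners at ωB97M-V/def2-TZVP//B3LYP-D3(BJ)/def2-SVP in the gas phase and a 10.5 kcal/mol barrier in free energy (low modes after Grimme, 1 atm) above the complex of the two partners at ωB97M-V/def2-TZVP//B3LYP-D3(BJ)/def2-SVP in the gas phase. The other standard state brings an 11.8 kcal/mol barrier in free energy (harmonic, 1 M) above the complex of the two partners at ωB97M-V/def2-TZVP//B3LYP-D3(BJ)/def2-SVP in the gas phase and a 10.5 kcal/mol barrier in free energy (low modes after Grimme, 1 M) above the complex of the two partners at ωB97M-V/def2-TZVP//B3LYP-D3(BJ)/def2-SVP in the gas phase.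

Last, where the step leads. The path ends with a -86.6 kcal/mol reaction energy in electronic energy between the minima at the two ends of the path at ωB97M-V/def2-TZVP//B3LYP-D3(BJ)/def2-SVP in the gas phase. The geometry level has a -83.3 kcal/mol reaction energy in electronic energy between the minima at the two ends of the path at B3LYP-D3(BJ)/def2-SVP in the gas phase. The two sides show a -89.9 kcal/mol reaction energy in electronic energy between the separate, relaxed molecules of the two sides at ωB97M-V/def2-TZVP//B3LYP-D3(BJ)/def2-SVP in the gas phase.

The blind forecast of -66.0 kcal/mol for the reaction energy in electronic energy between the separate, relaxed molecules of the two sides at ωB97M-V/def2-TZVP//B3LYP-D3(BJ)/def2-SVP in the gas phase proved 23.9 kcal/mol too high.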